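`C=C[C:7]#[N+:6][O-:8].c1coc([C:3]#[N:4])n1`

A vinyl group sits on C7 of the nitrile oxide, and an oxazole ring sits on C3 of the nitrile, attached through the ring carbon that stands between the ring oxygen and the ring nitrogen. The reaction as drawn is `C=C[C:7]#[N+:6][O-:8].c1coc([C:3]#[N:4])n1>>C=C[c:7]1[n:6][o:8][c:3](-c2ncco2)[n:4]1`. The step drawn here, read from left to right, is a 1,3-dipolar cycloaddition of a nitrile oxide to a nitrile.

The left side holds two molecules. The first, `C=C[C:7]#[N+:6][O-:8]`, is an open chain: the vinyl group, then C7, N6 and O8, with a triple bond between C7 and N6, a formal plus on N6 and a formal minus on O8. O8 is bonded to N6 alone. The second, `[N:4]#[C:3]c1ncco1`, is an oxazole carrying a cyano group, with C3 as its carbon and N4 as its nitrogen. N4 is bonded to C3 alone, and neither C7 nor C3 carries a hydrogen.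

The right side holds one neutral molecule, `C=C[c:7]1[n:6][o:8][c:3](-c2ncco2)[n:4]1`, with a new ring of five atoms: O8, N6, C7, N4 and C3. Two bonds are new, C7-N4 and O8-C3. No bond drawn on the left is gone on the right. C7-N6 and N4-C3, triple bonds on the left, are ring bonds on the right. The formal charges on N6 and O8 are gone, and C3 links the new ring to the oxazole.

All energies are electronic energies in the gas phase; each reaction energy is taken between the separate, relaxed molecules of the two sides; the geometries come from B3LYP-D3(BJ)/def2-SVP and stay the same at both levels. The reaction energy of this step is -57.2 kcal/mol at B3LYP-D3(BJ)/def2-SVP, -62.5 kcal/mol at ωB97M-V/def2-TZVP, a shift of -5.3 kcal/mol. Among the 66 steps counted for this class, the same change of level shifts the reaction energy by -4.7 kcal/mol in the median, by -5.3 kcal/mol to -3.6 kcal/mol in eight of ten; among those counted, this step lies at the lower end of that span. On a further step of the class, the class's rule gives its reaction energy at ωB97M-V/def2-TZVP as the one at B3LYP-D3(BJ)/def2-SVP less 4.7 kcal/mol, with a margin of 1.1 kcal/mol, as far as that span reaches from the median; the margin tells how well the one level can stand in for the other in this class, not how accurate either is. Applied to this step, the rule turns -57.2 kcal/mol into -61.9 kcal/mol (less 4.7 kcal/mol); at ωB97M-V/def2-TZVP the calculation gives -62.5 kcal/mol; the difference, 0.6 kcal/mol, is inside the margin.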